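I start with the forecaster's first thought on seeing this step: `Fc1cccc([C:4]#[N+:3][O-:6])c1.C[C:9]#[C:5]CO>>C[c:9]1[c:4](-c2cccc(F)c2)[n:3][o:6][c:5]1CO`. The forecaster reasoned, mistakenly, that the carbon end of the dipole should be the more nucleophilic terminus, with the larger orbital coefficient; in a nitrile oxide the nucleophilic end, with the larger HOMO coefficient, is the oxygen. I pin down the drawing before I follow that thought any further.

The step drawn here, read from left to right, is a 1,3-dipolar cycloaddition of a nitrile oxide to an alkyne. Partner A is `[O-:6][N+:3]#[C:4]c1cccc(F)c1`, which bears N3, C4 and O6, and partner B is `C[C:9]#[C:5]CO`, which bears C5 and C9. I read the atoms one at a time. C4 carries the fluorinated aryl ring and is triply bonded to N3. N3 bears the positive charge and is joined to O6, which bears the negative charge. C9 is triply bonded to C5. C9 carries the methyl group, and C5 carries the hydroxymethyl group. Two bonds form: C4-C9 and O6-C5. The product ring has five atoms, in the order C4, N3, O6, C5, C9. That settles the connectivity, so I go back to the forecaster.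

The forecaster expected C4-C9 to be the shorter forming bond at the transition state. It reasoned that O6-C5 would be noticeably longer, since that bond should form later. It guessed a length for each of the two. The forecaster thought the aryl group on C4 would delocalize the frontier orbitals and add slightly to the barrier. It judged the methyl and hydroxymethyl groups to be weak donors that would give a modest electronic match. The forecaster guessed a figure for the barrier from these two thoughts. It pictured an early transition state, with the alkyne still nearly linear and the dipole only modestly bent.

Now I turn to the calculation. I go straight to the saddle point, where the reacting atoms form a ring of five atoms. This structure has a single imaginary frequency of 428i cm-1. The path runs in one stage. Of the stretching of the two forming bonds in the imaginary mode, C4-C9 makes up 71%.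

How far apart do the new partners of each bond stand? I take the carbon-carbon contact now. The optimised structure has C4-C9 measuring 2.20 Å at the transition state. The forecast of 2.25 Å for C4-C9 proved 0.05 Å too long, which counts as a hit. Next I take the oxygen end of the dipole. Here I read O6-C5 measuring 2.38 Å. The forecast of 2.50 Å for O6-C5 proved 0.12 Å too long, which counts as a hit. The path ends with C4-C9 measuring 1.44 Å at the product end of the path and O6-C5 measuring 1.35 Å.

Distances alone leave me short of electrons, so I move to bond orders. Charges are IAO charges and bond orders are Wiberg bond orders in the IAO basis, at B3LYP-D3(BJ)/def2-SVP. The new bonds carry a C4-C9 bond order of 0.28 at the transition state and an O6-C5 bond order of 0.19. Inside the dipole I find an N3-O6 bond order of 1.38 and a C4-N3 bond order of 2.09. The alkyne shows a C9-C5 bond order of 2.51.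

How far has each new bond come? C4-C9 has covered 23% of the way to its product bond order. O6-C5 has covered 17% of the way to its product bond order. On average the two forming bonds stand at 20% of their change in bond order, with a synchronicity of 0.84 at the transition state. The blind forecast that the transition state would be early holds: this is an early transition state.

Has charge moved between the molecules? Partner A has taken up 0.04 e of charge at the transition state, and partner B has given up 0.04 e of charge at the transition state.

Energies are the last question, and I need their convention now. What follows is electronic energy at ωB97M-V/def2-TZVP on geometries from B3LYP-D3(BJ)/def2-SVP in the gas phase, with each barrier counted from the separated molecules, wherever nothing else is named. I begin with the price of bending the two molecules. The electronic distortion energy of partner B at B3LYP-D3(BJ)/def2-SVP in the gas phase, 8.6 kcal/mol, is smaller than that of partner A, 20.4 kcal/mol. Against that stands an electronic interaction energy of -19.9 kcal/mol between the two distorted partners at the transition state at B3LYP-D3(BJ)/def2-SVP in the gas phase.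

Where does the whole step end up? The two sides differ by a -82.9 kcal/mol reaction energy at ωB97M-V/def2-TZVP//B3LYP-D3(BJ)/def2-SVP in the gas phase, in electronic energy, between the separate, relaxed molecules of the two sides.

How high is the climb? One figure comes from the geometry's own method: a 9.0 kcal/mol barrier at B3LYP-D3(BJ)/def2-SVP in the gas phase, in electronic energy, above the separated molecules. The figure I commit to is a 13.7 kcal/mol barrier at ωB97M-V/def2-TZVP//B3LYP-D3(BJ)/def2-SVP in the gas phase, in electronic energy, above the separated molecules. The blind forecast of 15.5 kcal/mol for the barrier in electronic energy above the separated molecules at ωB97M-V/def2-TZVP//B3LYP-D3(BJ)/def2-SVP in the gas phase proved 1.8 kcal/mol too high, which counts as a hit.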